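I start with what is drawn. The step reads `CC[C:1]#[N+:3][CH2-:2].O=[N+]([O-])[C:4]1=[CH:9]CCC1>>CC[C:1]1=[N:3][CH2:2][C@H:9]2CCC[C@@:4]12[N+](=O)[O-]`. I take the left partner atom by atom. C1 carries an ethyl group and a triple bond to N3. N3 carries the positive formal charge and a single bond to C2. C2 is a methylene end with the negative formal charge. The two formal charges stand on neighbours, N3 and C2.

Now the other partner. C4 carries the nitro group and a double bond to C9. C9 carries one hydrogen. The alkene belongs to a five-membered ring, and three methylene groups complete that ring.

Now the right side. C1 is bonded to C4 and C2 is bonded to C9, so a new ring closes through C1, N3, C2, C9 and C4. Two bonds form: C1-C4 and C2-C9. That gives me two pairs of atoms to watch: C1 with C4, and C2 with C9. C4-C9 drops to a single bond. The nitro group stays on C4, the ethyl group stays on C1, and C1 is double-bonded to N3 in the product. C4 and C9 are both stereocentres as drawn, and the two rings share them.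

As drawn, from left to right, this step is a 1,3-dipolar cycloaddition of a nitrile ylide to an alkene.

That settles the bonds. I need energies and bond orders next, so I fix my terms now. The level is B3LYP-D3(BJ)/def2-SVP in the gas phase, the energies are given in electronic energy and a barrier is counted from the complex of the two partners, unless something else is named. The charges are IAO charges and the bond orders are of Wiberg's kind, in the IAO basis.

I take the path from the reactant end. Along the path the bonds change in one stage. I put my eye on C1 and C4, then on C2 and C9. The point at 25% of the stretch of the path in which the bonds change has an electronic energy at B3LYP-D3(BJ)/def2-SVP in the gas phase of 3.6 kcal/mol above the complex of the two partners, with 2.61 Å for C1-C4 (bond order 0.08), 2.65 Å for C2-C9 (0.16).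

Where does the transition state lie? The transition state is reached at 33% of the stretch of the path in which the bonds change.

How high is it? The calculation gives a barrier of 3.9 kcal/mol at B3LYP-D3(BJ)/def2-SVP in the gas phase, in electronic energy, above the complex of the two partners. Beside it stands a barrier of 5.6 kcal/mol at ωB97M-V/def2-TZVP//B3LYP-D3(BJ)/def2-SVP in the gas phase, in electronic energy, above the complex of the two partners.

Is this transition state early or late? Early or late is judged here by the bond orders: on average the two forming bonds have come 18% of their way at the transition state (early under 40%, late over 60%), which makes it early; the place on the way, in per cent of the stretch, is a second measure.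

I go on along the path and check C1-C4 and C2-C9 again. The point at 76% of the stretch of the path in which the bonds change has an electronic energy at B3LYP-D3(BJ)/def2-SVP in the gas phase of 26.1 kcal/mol below the complex of the two partners, with 2.09 Å for C1-C4 (bond order 0.59), 1.75 Å for C2-C9 (0.87).

The path goes on beyond the point at 76% of that stretch: the energy there is still 38.2 kcal/mol above the minimum at the product end of the path. The step comes with a reaction energy of -64.3 kcal/mol at B3LYP-D3(BJ)/def2-SVP in the gas phase, in electronic energy, between the minima at the two ends of the path. For steps of this kind the more reliable ωB97M-V/def2-TZVP puts the reaction energy about 8 kcal/mol lower than B3LYP-D3(BJ)/def2-SVP does, which would make it about -72 kcal/mol for this step.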